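Let us put the step on the board: `F[C:7]([CH:9]=[CH2:6])=[CH2:5].CC/[CH:1]=[N:4]/C>>CC[C@@H:1]1[CH2:6][CH:9]=[C:7](F)[CH2:5][N:4]1C`. At first sight the forecaster thought that pairing C5 with N4 and C6 with C1 would be the electronically less comfortable way to join the two molecules. As drawn, from left to right, this step is a hetero-Diels-Alder reaction of a diene with a heterodienophile. Before we follow that thought any further, let us read the drawing slowly. Partner A is `[CH2:6]=[CH:9][C:7](=[CH2:5])F`, which bears C5, C6, C7 and C9, and partner B is `CC/[CH:1]=[N:4]/C`, which bears C1 and N4.

In partner A the fluorine stands on C7, C9 carries one hydrogen, and C5 and C6 are the two methylene ends of the diene. In partner B, C1 bears the ethyl group and one hydrogen, and N4 bears a methyl group. The two new bonds are C6-C1 and C5-N4, and they close a six-membered ring made up of C1, C6, C9, C7, C5 and N4. In the drawn product C9-C7 rises to a double bond, with the fluorine still on C7. C6-C9 and C7-C5 each drop to a single bond, and C1-N4 drops to a single bond as well.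

What can be said from these structures with no numbers on the board? The forecaster reasoned that the fluorine on C7 would act as a mild pi donor and push density toward C5. It reasoned that C1 would be the electrophilic end of the imine and that N4 would bring its lone pair. The forecaster concluded that C6-C1 should be the more advanced bond at the saddle. It expected C5-N4 to lag and to stay considerably longer.

Next comes the height of the pass. The forecaster judged that a simple imine would be a sluggish partner and that a plain diene would offer little activation. It reasoned that the loss of translational and rotational freedom would add an entropic penalty to the electronic cost.

Last comes the place of the saddle along the path. The forecaster pictured both new bonds still beyond normal bonding distances and the diene only partly flattened. From that picture it expected a central transition state, reactant-like at neither end.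

Now we turn to the calculation. The path runs in one stage, and its saddle point has a single imaginary frequency of 526i cm-1. At this exo transition state the reacting atoms form a ring of six atoms.

We begin with the distances across the two closing gaps. The optimised structure has C6-C1 at 2.34 Å at the transition state. The forecast of 2.15 Å for C6-C1 was 0.19 Å too short. The other gap shows C5-N4 at 1.97 Å. The forecast of 2.35 Å for C5-N4 was 0.38 Å too long. For scale, we write beside them C6-C1 at 1.55 Å at the product end of the path and C5-N4 at 1.46 Å. What does the motion across the saddle look like? C6-C1 makes up 35% of the stretching of the two forming bonds in the imaginary mode, and C5-N4 makes up 65% of the stretching of the two forming bonds in the imaginary mode.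

Distances alone give us only part of the story, and we want the electrons too. By bond order is meant the Wiberg bond order in the IAO basis, by charge the IAO charge. Inside the diene framework we read a bond order of 1.35 for C9-C7 at the transition state, a bond order of 1.53 for C6-C9 and a bond order of 1.37 for C7-C5. The imine bond stands at a bond order of 1.53 for C1-N4. How far have the new bonds come? C6-C1 has covered 32% of the way to its product bond order, and C5-N4 has covered 46% of the way to its product bond order. The forecaster's guess that C6-C1 would be the more advanced bond does not hold: C5-N4 is ahead. The two forming bonds have made 39% of their change in bond order on average. The blind forecast that the transition state would be central does not hold: this is an early transition state.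

Now we can write down what the pass costs. Unless something else is named, an energy here is a free energy (low modes after Grimme, 1 atm) at B3LYP-D3(BJ)/def2-SVP in the gas phase and a barrier is counted from the separated molecules. Among the frontier orbitals, the gap from the HOMO of partner A to the LUMO of partner B, 6.6 eV, is larger than the gap from the HOMO of partner B to the LUMO of partner A, 5.4 eV. Reshaping the diene partner takes 23.8 kcal/mol of electronic energy to distort partner A into its transition-state shape at B3LYP-D3(BJ)/def2-SVP in the gas phase. The imine partner needs 9.8 kcal/mol of electronic energy to distort partner B into its transition-state shape at B3LYP-D3(BJ)/def2-SVP in the gas phase. Against that cost we set an electronic interaction energy of -12.5 kcal/mol between the two distorted partners at the transition state at B3LYP-D3(BJ)/def2-SVP in the gas phase. Between the two ends of the step lies a -11.7 kcal/mol reaction energy in free energy (low modes after Grimme, 1 atm) between the separate, relaxed molecules of the two sides at B3LYP-D3(BJ)/def2-SVP in the gas phase. The saddle itself stands at a barrier that comes to 21.0 kcal/mol in electronic energy above the separated molecules at B3LYP-D3(BJ)/def2-SVP in the gas phase. For the free energy, the step has a barrier that comes to 36.4 kcal/mol in free energy (low modes after Grimme, 1 atm) above the separated molecules at B3LYP-D3(BJ)/def2-SVP in the gas phase. The blind forecast of 30.0 kcal/mol for the barrier in free energy (low modes after Grimme, 1 atm) above the separated molecules at B3LYP-D3(BJ)/def2-SVP in the gas phase was 6.4 kcal/mol too low.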